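`N#CC/[CH:8]=[S+:6]/[O-:7].FC(F)(F)[C:4]#[CH:1]>>N#CC[C@H:8]1[S:6][O:7][C:4](C(F)(F)F)=[CH:1]1`

`CC(C)/[CH:8]=[S+:6]/[O-:7].FC(F)(F)[C:4]#[CH:1]>>CC(C)[C@H:8]1[S:6][O:7][C:4](C(F)(F)F)=[CH:1]1`

The pair shown is made of two reactions of a single class: from left to right as drawn, a 1,3-dipolar cycloaddition of a sulfine (a thiocarbonyl oxide) to an alkyne each time.

One group is exchanged between the two structures: C8 bears a cyanomethyl group in the cyanomethyl member and an isopropyl group in the isopropyl member. On the left-hand side of each reaction stand two separate molecules, the sulfine and the terminal alkyne. The sulfine has C8 doubly bonded to S6, with a positive formal charge on S6 and a negative formal charge on O7. The alkyne joins C1, which bears a hydrogen, to C4, which bears a trifluoromethyl group, through a triple bond. On the right-hand side stands one molecule, with a five-membered ring of C8, S6, O7, C4 and C1. Two bonds are new there: C8-C1 forms between the sulfine carbon and the terminal alkyne carbon, and O7-C4 forms between the sulfine oxygen and the other alkyne carbon. C8-S6 drops to a single bond, C1-C4 is drawn as a double bond on the right-hand side, and the two formal charges are gone. The varied group stands directly on C8 on both sides: on the sulfine carbon at the left, and on the ring carbon between S6 and C1 at the right, an atom whose bonds change.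

Only the kind of energy changes; level and medium stay B3LYP-D3(BJ)/def2-SVP and the gas phase; right-hand side less left-hand side, taken between the separate, relaxed molecules of the two sides: that is either member's reaction energy; the same structures, optimised at B3LYP-D3(BJ)/def2-SVP, are used for both kinds of energy, and the harmonic frequencies come from that level; lower means further towards the negative; at 1.0 kcal/mol or less apart, two reaction energies are too close to call; zero-point correction means adding, for each molecule, the energy that its harmonic vibrations keep at absolute zero.

For the reaction energy in electronic energy the calculation returns -71.7 kcal/mol for the cyanomethyl member and -70.5 kcal/mol for the isopropyl member; the two differ by 1.2 kcal/mol, with the cyanomethyl member the lower.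

In the zero-point-corrected energy the reaction energy of the cyanomethyl member is -67.3 kcal/mol and that of the isopropyl member -66.1 kcal/mol: the cyanomethyl member is lower in reaction energy by 1.2 kcal/mol.

The difference, the isopropyl member's reaction energy less the cyanomethyl member's, is itself a reaction energy: that of a formal exchange, the isopropyl member's reaction run forwards and the cyanomethyl member's run backwards.

As the kind of energy changes, the cyanomethyl member's reaction energy shifts by +4.4 kcal/mol, the isopropyl member's by +4.4 kcal/mol; the difference is +1.2 kcal/mol both times: unchanged to the tenth.

Within the class (566 counted pairs from 461 reactions), a reaction energy shifts by 4.3 kcal/mol in the median, a difference by 0.2 kcal/mol (sizes only); eight in ten differences change by 0.3 kcal/mol at most; of 435 pairs with a lower member in electronic energy, that member is still the lower in the zero-point-corrected energy in 422, the other one in none, and the call is too close in 13; this pair is part of that count.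

If a further pair from the class is to be judged, the difference in the zero-point-corrected energy can be put equal to the one in electronic energy, a rule that is off by 0.3 kcal/mol or less eight times out of ten; in 422 of the 435 ranked pairs the lower member stays the same; one reaction energy alone shifts by 4.3 kcal/mol in the median, at least double the 0.2 kcal/mol of a difference; what is measured is the change of the kind of energy, not the error of the harmonic treatment.

The rule holds exactly here: the difference is the same to the tenth at both settings; the cyanomethyl member stays the lower member, in electronic energy and in the zero-point-corrected energy.

How often such an estimate holds was counted on some computed cases of the class; for further cases it may hold less often.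

The def2-SVP basis is too small for the bonds of oxidised sulfur. With the geometries unchanged, a better level, ωB97M-V/def2-TZVP, gives electronic reaction energies of -59.4 kcal/mol for the cyanomethyl member and -57.6 kcal/mol for the isopropyl member.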